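`C[B:4](C)[CH2:7][C:3](C1OCCO1)=[O:6]`

Which bond has to be made and which broken among B4, O6 and C7? Look at the reaction as drawn: `C[B:4](C)[CH2:7][C:3](C1OCCO1)=[O:6]>>C[B:4](C)[O:6][C:3](C1OCCO1)=[CH2:7]`. As drawn, from left to right, this step is a 1,3-shift of boron from carbon to oxygen in an alpha-boryl ketone.

Take the reactant one atom at a time. B4 has three neighbours: two methyl groups and C7. C7 is a methylene carbon with two hydrogens, and it links B4 to C3. C3 is the ketone carbon. It holds O6 by a double bond, C7 by a single bond, and a ring carbon by a single bond, and it bears no hydrogen. O6 has C3 as its one neighbour.

What is that ring? It has five members, three carbons and two oxygens. The carbon joined to C3 stands between the two oxygens and bears one hydrogen. The other two ring carbons form the bridge between those oxygens. Every bond of this ring is the same on both sides of the arrow, and so are the bonds from boron to the two methyl groups.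

So where does the change lie? It lies in the chain of four atoms B4, C7, C3 and O6. The bond to make is B4-O6, which joins the two ends of that chain. The bond to break is B4-C7. Between them, C7-C3 rises to a double bond and C3-O6 drops to a single bond.

What is new in the product? Boron is now bound to oxygen: B4 bears O6 and its two methyl groups, O6 links B4 to C3, and C7 is a terminal methylene, doubly bound to C3, which still carries the ring.

Counted from the reactant at its lowest located minimum; in this class one molecule passes through the saddle point; all at B3LYP-D3(BJ)/def2-SVP in the gas phase, the geometries and harmonic frequencies too. Zero-point energy is what a molecule's vibrations keep at absolute zero; a barrier takes in its change from starting point to saddle point. This reaction's barrier: 16.1 kcal/mol in electronic energy, 15.3 kcal/mol with zero-point energy; the correction is -0.8 kcal/mol. Over 59 counted reactions of the class: a median of -0.8 kcal/mol, -2.0 kcal/mol to -0.1 kcal/mol for four in five. For a further reaction of the class: its electronic barrier less 0.8 kcal/mol, margin 1.2 kcal/mol: enough in at least four of five counted reactions. Here: 16.1 kcal/mol less 0.8 kcal/mol leaves 15.3 kcal/mol, against 15.3 kcal/mol computed: 0.0 kcal/mol apart, inside the margin.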